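Which bonds have to be made and broken in `N#CC[C@@H:1]1[CH:8]=[CH:6][CH2:5][S@:9](=O)[O:3]1>>N#CC/[CH:1]=[CH:8]/[CH:6]=[CH2:5].O=[S:9]=[O:3]`? Two bonds break, C5-S9 and C1-O3, and no pair of atoms that stands apart on the left is joined for the first time on the right. As drawn, from left to right, this step is a retro-hetero-Diels-Alder loss of sulfur dioxide from a sultine to a diene.

What do you have on the left? You have one molecule, the sultine, with a ring of six atoms: C1, C8, C6, C5, S9 and O3 in turn. C8 and C6 share the ring's double bond, and S9 carries a further oxygen, doubly bonded, outside the ring. C1 and S9 are both stereocentres in this drawing.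

And on the right? You have two molecules: an open-chain diene, with C1, C8, C6 and C5 as its four-carbon backbone, and sulfur dioxide, where S9 has a double bond to O3 and another to the further oxygen.

What becomes of the bonds between those atoms? C8-C1 rises to a double bond, drawn trans in the diene. C5-C6 rises to a double bond as well. C6-C8 drops to a single bond, and O3-S9 rises to a double bond.

What sits at the reacting carbons? C1 bears a cyanomethyl group and one hydrogen, C8 and C6 bear one hydrogen each, and C5 is a methylene carbon with two hydrogens.

One set of geometries, optimised at B3LYP-D3(BJ)/def2-SVP, serves both levels; a reaction energy is the difference between the separate, relaxed molecules of the two sides; the energies are electronic, in the gas phase. At M06-2X/def2-TZVP this step's reaction energy is 11.7 kcal/mol; at ωB97M-V/def2-TZVP it is 9.5 kcal/mol: a shift of -2.2 kcal/mol. Within the class, over 326 counted steps, the median shift is -2.0 kcal/mol, with eight of ten between -2.5 kcal/mol and -1.1 kcal/mol; among those counted, this step lies inside that span. For a further step of this class, its reaction energy at M06-2X/def2-TZVP less 2.0 kcal/mol stands for the one at ωB97M-V/def2-TZVP, give or take 0.9 kcal/mol, that span's farthest reach from its median; it is the shift's spread that the margin measures: how near either level comes to the true value is another matter. On this step: 11.7 kcal/mol less 2.0 kcal/mol gives 9.7 kcal/mol, against 9.5 kcal/mol at ωB97M-V/def2-TZVP, a gap of 0.2 kcal/mol, inside the margin.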